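`c1cncc([C@@H:1]([C:3]#[CH:8])[O:7][CH:4]=[CH2:6])c1`

Two bonds carry this rearrangement: C6-C8 forms and O7-C1 breaks. The starting material is `c1cncc([C@@H:1]([C:3]#[CH:8])[O:7][CH:4]=[CH2:6])c1`, and the product is `c1cncc([CH:1]=[C:3]=[CH:8][CH2:6][CH:4]=[O:7])c1`.

What do the drawn structures say about the atoms in between? C1 bears the pyridyl ring, the alkyne carbon C3 and the ether oxygen O7. O7 is bonded to C4, and C4 is doubly bonded to the terminal methylene carbon C6. On the other side, C3 is triply bonded to C8, which carries one hydrogen. The chain from C6 through C4, O7, C1 and C3 to C8 has six members, so a bond between its two ends closes a ring of six reacting atoms at the transition state.

Which other bonds are redrawn? C4-O7 rises to a double bond and gives the aldehyde. C1-C3 rises to a double bond. C6-C4 drops to a single bond. C3-C8 drops to a double bond, so that C1, C3 and C8 make up an allene in the product. The pyridyl ring stays on C1 throughout.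

Three questions remain open. Where on the path does the transition state lie? How far has each of the two bonds come there? How high is the barrier?

Two conventions are needed for the walk along the path. For the bonds, bond orders are Wiberg bond orders in the IAO basis and charges are IAO charges. For the energies, unless something else is named, an energy here is an electronic energy at B3LYP-D3(BJ)/def2-SVP in the gas phase, and a barrier is counted from the minimum at the reactant end of the path.

Where do the two ends of the chain stand near the reactant end, and what does the carbon-oxygen bond at C1 look like there? In the calculation, 4% into the stretch of the path in which the bonds change, the electronic energy at B3LYP-D3(BJ)/def2-SVP in the gas phase stands at 12.5 kcal/mol above the minimum at the reactant end of the path; C6-C8 is 2.78 Å long (bond order 0.03), O7-C1 is 1.48 Å long (0.86).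

Does anything interrupt the way from here to the product? According to the computed profile, the path runs in one stage.

Where is the top? Here the transition state comes at 39% of the stretch of the path in which the bonds change. As a verdict on its position, judged by how far the bond changes have come, the transition state is early.

What do the two bonds look like at that place? In the optimised saddle point geometry, 39% into the stretch of the path in which the bonds change, the electronic energy at B3LYP-D3(BJ)/def2-SVP in the gas phase stands at 23.0 kcal/mol above the minimum at the reactant end of the path; C6-C8 is 2.43 Å long (bond order 0.23), O7-C1 is 1.89 Å long (0.44).

Which of the two has come further there? By the bond orders, at the transition state, C6-C8 is less advanced than O7-C1.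

At what place does each bond pass its midpoint? For the breaking bond, O7-C1 is half changed at 37% of the stretch of the path in which the bonds change. For the forming bond, C6-C8 is half changed at 59% of that stretch.

How high is the climb? The path itself has a barrier of 23.0 kcal/mol in electronic energy above the minimum at the reactant end of the path at B3LYP-D3(BJ)/def2-SVP in the gas phase. A single-point energy on the same geometries yields a barrier of 29.5 kcal/mol in electronic energy above the minimum at the reactant end of the path at ωB97M-V/def2-TZVP//B3LYP-D3(BJ)/def2-SVP in the gas phase.

What remains to look at is the product end, where C6 and C8 are neighbours in the new chain and O7 belongs to the aldehyde. There, 97% into the stretch of the path in which the bonds change, the electronic energy at B3LYP-D3(BJ)/def2-SVP in the gas phase stands at 12.3 kcal/mol below the minimum at the reactant end of the path; C6-C8 is 1.62 Å long (bond order 0.92), O7-C1 is 2.37 Å long (0.04).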